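The bonds to be made and broken can be read from the labelled reaction `C[C:4](Cl)=[C:3]=O.CC(C)[CH:7]=[C:2]=O>>CC(C)[C@@H:7]1[C:3](=O)[C@@:4](C)(Cl)[C:2]1=O`. The step drawn here, read from left to right, is a [2+2] cycloaddition of two ketenes to a cyclobutane-1,3-dione.

Two bonds have to be made, C4-C2 and C3-C7, and each joins a carbon of one ketene to a carbon of the other. One ketene, `C[C:4](Cl)=[C:3]=O`, has its carbon-carbon double bond between C4 and C3. C4 carries a methyl group and a chlorine atom, and C3 carries the oxygen. The other ketene, `CC(C)[CH:7]=[C:2]=O`, has its carbon-carbon double bond between C7 and C2. C7 carries an isopropyl group and one hydrogen, and C2 carries the oxygen. Each new bond runs from the substituted end of one ketene to the oxygen-bearing carbon of the other. C4-C3 drops to a single bond, and C7-C2 drops to a single bond. The product, `CC(C)[C@@H:7]1[C:3](=O)[C@@:4](C)(Cl)[C:2]1=O`, has a four-membered ring of C7, C3, C4 and C2. C3 and C2 are ketone carbons facing each other across that ring, and C4 and C7 are the two stereocentres as drawn.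

Barriers are told in electronic energy, at B3LYP-D3(BJ)/def2-SVP; barriers are heights above the separated molecules; a solvent model enters by single points alone, on the geometries optimised in the gas phase. This step has a barrier of 14.1 kcal/mol in the gas phase and one of 12.4 kcal/mol in a conductor-like polarizable continuum model of toluene, and the shift is -1.7 kcal/mol. Taking the 51 counted steps of the class together, the same change of medium shifts the barrier by -2.5 kcal/mol in the median, and by -3.5 kcal/mol to -1.7 kcal/mol in eight of ten; this step, itself counted, lies at the upper edge of that span. When a further step of the class is taken up, the class's rule gives that step's barrier in the conductor-like model of toluene as the one in the gas phase less 2.5 kcal/mol, plus or minus 1.0 kcal/mol (so far does the span reach from its median); that margin is on the change of medium alone. This step's barrier by the rule is 14.1 kcal/mol less 2.5 kcal/mol, which is 11.6 kcal/mol, while the conductor-like model of toluene gives 12.4 kcal/mol, so that 0.8 kcal/mol lies between the two, inside the margin; with nothing taken off the gap would be 1.7 kcal/mol.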